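You are sitting where the forecaster sat. You get the two structures, the bonds that change, the level and the medium, and you get no number of the calculation: no energy, no length, no charge. Here is the step as drawn: `Clc1ccc([N:7]=[N+:5]=[N-:9])cc1.C[C:3]#[C:1]C(F)(F)F>>C[c:3]1[n:9][n:5][n:7](-c2ccc(Cl)cc2)[c:1]1C(F)(F)F`. The step drawn here, read from left to right, is a 1,3-dipolar cycloaddition of an azide to an alkyne. Partner A is `[N-:9]=[N+:5]=[N:7]c1ccc(Cl)cc1`, which bears N5, N7 and N9, and partner B is `C[C:3]#[C:1]C(F)(F)F`, which bears C1 and C3.

Read the drawing with me. Which bonds must form? Two of them: N7-C1 and N9-C3. N7 carries the chlorophenyl ring, C1 carries the trifluoromethyl group and C3 carries the methyl group. The drawn product holds a five-membered ring of three nitrogens and two carbons. That is all the drawing gives you. It says nothing on the height of the barrier, on the two distances at the transition state, or on where that state lies along the path.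

What would you say from the drawing alone? The forecaster reasoned that an uncatalysed ring closure on an internal alkyne would have to pay for loosening the azide and the triple bond before the new bonds were well developed. It expected the trifluoromethyl group to ease that cost by making the alkyne electron-poor.

What about the distances? The forecaster mistook N9 for the nucleophilic end of the azide, which is really the substituted nitrogen N7, and expected N9 to attack C3. Negative character should then build on C1, and the trifluoromethyl group should stabilise it there. N7 should pair with C1, but that bond was thought to trail. So the forecaster expected N9-C3 to be clearly shorter than N7-C1 at the transition state.

And the look of that state? Both new bonds should still be short of their product values, while the azide should already be bending. The forecaster concluded that the transition state would be central, roughly midway along the path.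

Now the calculation takes over. One convention comes before any energy: unless the sentence names something else, read every energy as free energy (low modes after Grimme, 1 atm) at ωB97M-V/def2-TZVP on geometries from B3LYP-D3(BJ)/def2-SVP in the gas phase and every barrier as measured from the complex of the two partners. Take the frontier orbitals of the two partners as your way in. The gap from the HOMO of partner B to the LUMO of partner A at B3LYP-D3(BJ)/def2-SVP, 6.9 eV, is larger than the gap from the HOMO of partner A to the LUMO of partner B at B3LYP-D3(BJ)/def2-SVP, 6.5 eV.

How high is the climb? The calculation arrives at a barrier of 24.7 kcal/mol at ωB97M-V/def2-TZVP//B3LYP-D3(BJ)/def2-SVP in the gas phase, in free energy (low modes after Grimme, 1 atm), above the complex of the two partners. The blind forecast of 27.0 kcal/mol for the barrier in free energy (low modes after Grimme, 1 atm) above the complex of the two partners at ωB97M-V/def2-TZVP//B3LYP-D3(BJ)/def2-SVP in the gas phase lies 2.3 kcal/mol over the calculated value. The step as a whole comes with a reaction energy of -59.9 kcal/mol at ωB97M-V/def2-TZVP//B3LYP-D3(BJ)/def2-SVP in the gas phase, in free energy (low modes after Grimme, 1 atm), between the minima at the two ends of the path.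

Where do the two new bonds stand at the top of that climb? Begin on the side of the chlorophenyl ring, where the optimised structure has N7-C1 measuring 2.21 Å at the transition state. The forecast of 2.35 Å for N7-C1 is 0.14 Å longer than the calculated value and counts as a hit. On the side of the methyl group you find N9-C3 measuring 2.13 Å. The forecast of 2.15 Å for N9-C3 is 0.02 Å longer than the calculated value and counts as a hit. For scale, the calculation has N7-C1 measuring 1.37 Å at the product end of the path and N9-C3 measuring 1.36 Å.

A second ruler helps here. For that ruler, the bond orders are of Wiberg's kind, in the IAO basis and the charges are IAO charges, at B3LYP-D3(BJ)/def2-SVP. The two new bonds show an N7-C1 bond order of 0.26 at the transition state and an N9-C3 bond order of 0.31. Inside the two partners you read an N5-N9 bond order of 2.11 and a C1-C3 bond order of 2.44.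

How far have the new bonds come? N7-C1 has covered 21% of the way to its product bond order, and N9-C3 has covered 23% of the way to its product bond order. The two forming bonds have made 22% of their change in bond order on average.

So what does the transition state look like? The blind forecast that the transition state would be central does not hold: this is an early transition state.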